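`C[N+:8](=[CH2:2])[N-:7]C(=O)C(F)(F)F.C/[CH:1]=[CH:3]\C=O>>C[N:8]1[CH2:2][C@@H:3](C=O)[C@@H:1](C)[N:7]1C(=O)C(F)(F)F`

`C[N+:8](=[CH2:2])[N-:7]C(=O)C(F)(F)F.C/[CH:1]=[CH:3]\[N+](=O)[O-]>>C[N:8]1[CH2:2][C@H:3]([N+](=O)[O-])[C@H:1](C)[N:7]1C(=O)C(F)(F)F`

The pair shown is made of two reactions of a single class: from left to right as drawn, a 1,3-dipolar cycloaddition of an azomethine imine to an alkene each time.

What stays the same in the formyl member and the nitro member is the azomethine imine on the left-hand side. Its middle atom N8 carries a methyl group and a formal positive charge and is doubly bonded to the methylene carbon C2; its end atom N7 carries a formal negative charge and the trifluoroacetyl group. Beside it on the left-hand side stands an alkene, with a methyl group on C1 and the double bond C3-C1.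

The right-hand side of each reaction is one molecule, with a five-membered ring that holds two neighbouring nitrogen atoms. Read round the ring, its atoms are N8, C2, C3, C1 and N7. Two bonds stand there that the left-hand side lacks: C2-C3 forms, and N7-C1 forms. C2-N8 drops to a single bond, and C3-C1 drops to a single bond. Nothing that joins two atoms on the left-hand side is gone from the right-hand side, and N8 and N7 carry no formal charge there.

The one group that is changed sits on C3: the formyl member has a formyl group there, bonded through its carbon, and the nitro member a nitro group, bonded through its nitrogen. On both sides of each reaction the group stands on C3 itself, an atom whose bonds change. C3 is an end of the new C2-C3 bond and of C3-C1. The atoms C2 and C1 stand next to the carbon that bears the group.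

The reaction energies compared are electronic ones, from the single level B3LYP-D3(BJ)/def2-SVP; which member has the lower, that is the more negative, reaction energy is said only for differences above 1.0 kcal/mol; the four numbers rest on the structures optimised in the gas phase; both reaction energies are defined alike: the difference between the separate, relaxed molecules of the two sides, with the left-hand side subtracted.

The formyl member's reaction energy in the gas phase amounts to -39.1 kcal/mol, the nitro member's to -46.2 kcal/mol; the nitro member's reaction energy is the lower of the two, by 7.1 kcal/mol.

For the reaction energy in a conductor-like polarizable continuum model of acetonitrile the calculation returns -35.3 kcal/mol for the formyl member and -40.3 kcal/mol for the nitro member: a difference of 5.0 kcal/mol, and the nitro member lies lower.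

The nitro member's reaction energy less the formyl member's equals the energy of an exchange on paper, in which the nitro member's reaction runs forwards and the formyl member's backwards.

The step from the gas phase to the conductor-like model of acetonitrile changes the reaction energy of the formyl member by +3.8 kcal/mol and that of the nitro member by +5.9 kcal/mol; the difference between the two changes by 2.1 kcal/mol, from -7.1 kcal/mol to -5.0 kcal/mol.

In this class, where 113 pairs of 146 reactions are counted, signs aside, the median is 4.2 kcal/mol for a reaction energy's shift and 1.0 kcal/mol for a difference's change, and 1.7 kcal/mol bounds the change in eight pairs out of ten; of 82 pairs with a lower member in the gas phase, that member is still the lower in the conductor-like model of acetonitrile in 71, the other one in 1, and the call is too close in 10; this pair was itself counted.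

If the pair is a new one of this class, the difference in the conductor-like model of acetonitrile can be put equal to the one in the gas phase, a rule that is off by 1.7 kcal/mol or less eight times out of ten; the ranking is kept in 71 of 82 ranked pairs; one reaction energy alone shifts by 4.2 kcal/mol in the median, at least double the 1.0 kcal/mol of a difference; what is measured is the change of medium, not the error of the continuum model.

In this pair the difference changes by 2.1 kcal/mol, outside the rule's 1.7 kcal/mol; in the gas phase as in the conductor-like model of acetonitrile, the lower reaction energy belongs to the nitro member.

How often such an estimate holds was counted on some computed cases of the class; for further cases it may hold less often.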